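What sits at the reacting atoms in `C1CC12[O:2][CH2:8][CH2:7]2>>C1CC1([O+:2]=[CH-:8])[CH3:7]`: C7 and C8 are methylene carbons joined to each other in an oxetane ring, and O2 and an unlabelled spiro carbon close that ring. O2 is bonded to C8 on one side and to the spiro carbon on the other, C7 is bonded to the spiro carbon as well, and two further unlabelled methylene carbons join the spiro carbon in a cyclopropane ring. A carbon-hydrogen bond forms, a carbon-carbon bond breaks, a carbon-hydrogen bond breaks and a carbon-oxygen single bond becomes a double bond: this step and the other members of its class, steps that start from one molecule, taken from two public data sets and computed anew, share this pattern of bonds. Of a structure only the changing bonds, and which of them have an atom in common, decide on membership; 10 non-hydrogen atoms is the largest member's size. The reactant carries no formal charge on any atom. H8 is one of the two hydrogens on C8. C7-H8 forms and C8-H8 breaks, a shift of H8 from C8 to its neighbour C7. C7-C8 breaks in the same step, and the oxetane ring opens there. C8-O2 rises to a double bond. Three of the four named atoms form a ring at the saddle point, and the other labelled atom lies outside it. In `[CH-:8]=[O+:2]C1([CH3:7])CC1` C7 is a methyl group on the former spiro carbon, which also bears O2. O2 now carries a formal positive charge, and C8, with one hydrogen left, carries a formal negative charge at the end of the chain. One level throughout, B3LYP-D3(BJ)/def2-SVP, geometries and harmonic frequencies included; 298.15 K, an ideal gas at 1 atm; in this class one molecule passes through the saddle point; each barrier is taken from the minimum at the reactant end of the path. Three terms lead from the electronic barrier to the free energy of activation: zero-point energy, thermal enthalpy, and minus the temperature times the entropy, each as a change. For this step the calculation gives 85.9 kcal/mol in electronic energy and 81.9 kcal/mol in free energy: its correction is -4.0 kcal/mol. Among 199 steps of this class the correction runs from -6.1 kcal/mol to -3.2 kcal/mol in four cases of five, with -4.2 kcal/mol as its median; the step told here lies inside that range. For a further step of the class: its electronic barrier less 4.2 kcal/mol, margin 1.9 kcal/mol: enough in at least four of five counted steps. What the median correction gives here, 81.7 kcal/mol, misses the computed 81.9 kcal/mol by 0.2 kcal/mol: inside the margin.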